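Read the groups off the drawing: `C[N-:7][N+:4]#[C:9]c1ccc(F)cc1.CO[C:2]#[C:5]C>>CO[c:2]1[n:7](C)[n:4][c:9](-c2ccc(F)cc2)[c:5]1C`. N7 carries a methyl group and the formal negative charge, and its neighbour N4 carries the positive charge. C9, bonded to N4, carries the fluorophenyl ring. On the alkyne, C2 carries a methoxy group and C5 carries a methyl group. Two bonds form, C9-C5 and N7-C2. The product has a ring of five atoms.

As drawn, from left to right, this step is a 1,3-dipolar cycloaddition of a nitrile imine to an alkyne.

The forecaster reasoned that the methoxy oxygen would push electron density onto C5 and leave C2 as the positive end of the triple bond. It reasoned that C9 would be the electrophilic end of the dipole, while N7 would be the nucleophilic end. The forecaster concluded that this pairing of ends should keep the barrier low. It assumed that the fluorine would change little. The forecaster thought the two methyl groups would add some cost to the barrier. The forecaster expected a strongly downhill step, with two pi bonds traded for two sigma bonds. It reasoned that losing the high-energy dipole and forming an aromatic ring should release further energy.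

How high is the climb? The setting, unless another is named: electronic energy, ωB97M-V/def2-TZVP//B3LYP-D3(BJ)/def2-SVP, the gas phase, with a barrier measured from the separated molecules. For this saddle point the calculation arrives at an 8.8 kcal/mol barrier above the separated molecules, in electronic energy at ωB97M-V/def2-TZVP//B3LYP-D3(BJ)/def2-SVP in the gas phase. The blind forecast of 11.0 kcal/mol for the barrier in electronic energy above the separated molecules at ωB97M-V/def2-TZVP//B3LYP-D3(BJ)/def2-SVP in the gas phase came out 2.2 kcal/mol too high.

The same structures can be taken through other levels. Level after level on the same structures (the saddle point and the minima on both sides, from B3LYP-D3(BJ)/def2-SVP), the barrier in electronic energy above the separated molecules in the gas phase reads 4.9 kcal/mol at B3LYP-D3(BJ)/def2-SVP, 3.7 kcal/mol at B3LYP-D3(BJ)/6-31G(d), 7.8 kcal/mol at PBE0-D3(BJ)/def2-TZVP and 8.8 kcal/mol at ωB97M-V/def2-TZVP. Two shifts can be read against the level that made the geometries. The first concerns the small basis set: with B3LYP-D3(BJ)/def2-SVP as the reference, B3LYP-D3(BJ)/6-31G(d)//B3LYP-D3(BJ)/def2-SVP gives a barrier, counted from the separated molecules, that is 1.2 kcal/mol lower, in electronic energy in the gas phase. Beside it stands a second one: with B3LYP-D3(BJ)/def2-SVP as the reference, PBE0-D3(BJ)/def2-TZVP//B3LYP-D3(BJ)/def2-SVP gives a barrier, counted from the separated molecules, that is 2.9 kcal/mol higher, in electronic energy in the gas phase.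

The step leads to the ring `COc1c(C)c(-c2ccc(F)cc2)nn1C`. The geometry level reports a reaction energy of -108.3 kcal/mol between the minima at the two ends of the path, in electronic energy at B3LYP-D3(BJ)/def2-SVP in the gas phase. The path ends with a reaction energy of -113.7 kcal/mol between the minima at the two ends of the path, in electronic energy at ωB97M-V/def2-TZVP//B3LYP-D3(BJ)/def2-SVP in the gas phase. The separated molecules come to a reaction energy of -118.5 kcal/mol between the separate, relaxed molecules of the two sides, in electronic energy at ωB97M-V/def2-TZVP//B3LYP-D3(BJ)/def2-SVP in the gas phase. The blind forecast of -70.0 kcal/mol for the reaction energy in electronic energy between the separate, relaxed molecules of the two sides at ωB97M-V/def2-TZVP//B3LYP-D3(BJ)/def2-SVP in the gas phase came out 48.5 kcal/mol too high.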